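Which bonds have to be made and broken in `COC[C@@H:8](C)[CH2:5][N+:3](C)(C)[O-:1]>>COC[C:8](C)=[CH2:5].C[N:3](C)[OH:1]`?

The step drawn here, read from left to right, is a Cope elimination.

H8-O1 is the new bond on the product side, while H8-C8 and C5-N3 are gone. H8 passes from C8 to O1. C8-C5, a single bond on the left, rises to a double bond on the right.

What is the molecule on the left? It is an amine oxide. N3 carries a positive formal charge and bears two methyl groups, C5 and O1, and O1 carries a negative formal charge. C5 is a methylene carbon bonded to C8. Beyond C5, C8 bears H8, a methyl group and a methoxymethyl group, and these four different partners make it a stereocentre, drawn with a defined configuration.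

What stands on the right? There are two separate molecules, each without formal charges. The first is the alkene `[CH2:5]=[C:8](C)COC`, in which C5 is a methylene end and C8 bears the methyl and methoxymethyl groups, and the stereocentre is gone. The second is the hydroxylamine `C[N:3](C)[OH:1]`, in which N3 bears two methyl groups and O1, and O1 bears the former H8.

By reaction energy is meant the difference between the separate, relaxed molecules of the two sides; electronic energies in the gas phase are used throughout; one set of geometries, optimised at B3LYP-D3(BJ)/def2-SVP, serves both levels.

This step's reaction energy reads -1.2 kcal/mol at B3LYP/def2-SVP and 6.1 kcal/mol at B3LYP-D3(BJ)/def2-SVP, a shift of +7.3 kcal/mol; so the reaction energy changes sign with the level.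

Among the 61 steps counted for this class, the shift has a median of +8.2 kcal/mol, eight of ten from +6.5 kcal/mol to +10.3 kcal/mol; this step is among those counted and lies inside that span.

For a further step of this class, the estimate of the reaction energy at B3LYP-D3(BJ)/def2-SVP is the value at B3LYP/def2-SVP plus 8.2 kcal/mol, allowing 2.1 kcal/mol, as far as that span reaches from the median; what the margin covers is the shift's spread among the counted steps, not the error of either level.

On this step: -1.2 kcal/mol plus 8.2 kcal/mol gives 7.0 kcal/mol, where B3LYP-D3(BJ)/def2-SVP gives 6.1 kcal/mol; the difference, 0.9 kcal/mol, is inside the margin.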